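The reaction as drawn is `C(OC[C:9]#[CH:3])(CCCCc1c(c1)=O)=O.c1cc([N:6]=[N+:5]=[N-:4])ccc1OC>>COc1ccc(-[n:6]2[c:9](COC(=O)CCCCc3c(=O)c3)[cH:3][n:4][n:5]2)cc1`. The substrate ends in an alkyne, with C3 bearing hydrogen and C9 bearing the methylene group of the ester. Four further methylene groups link the ester carbonyl to a three-membered ring carrying a ketone oxygen. The anisyl azide has N6 on the benzene ring, opposite a methoxy group, with N5 in the middle of the azide and N4 at its terminus. Two bonds form between the reactants, C3-N4 and C9-N6. The product holds a five-membered ring. There the aryl group stands on N6, and the ester-bearing methylene group stands on C9, its neighbour in the ring.

The drawing shows a cycloaddition of an azide to a terminal alkyne that gives the 1,5-triazole.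

The forecaster saw the structures, the changing bonds, the method and the questions, but no number. The forecaster reasoned that this unactivated alkyne had no strong polarisation. It expected the azide and the alkyne to have to bend before bond formation paid back. The forecaster judged that the methoxy group and the propargylic oxygen should change the barrier only slightly. Contact between the partners, lost at the saddle point, should add to the barrier. Contact between the aryl ring and the alkyne substituent would cost a little more.

For the two new bonds, the forecaster reasoned that N4 and C3 were both unhindered, so it expected C3-N4 to be the shorter. The forecaster argued that C9-N6 joined two substituted atoms and, mistakenly, that the aryl nitrogen was the less nucleophilic end (in an azide the substituted nitrogen is the more nucleophilic one), so it expected this bond to be the longer. Pressure between the aryl ring and the propargylic methylene group should reinforce that difference.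

The source of coordinates and energies is OrbMol v2 (a neural network potential). The potential approximates ωB97M-V/def2-TZVPD. Energies and geometries both include a correction from a small network trained on similar steps at the potential's target DFT level. The zero is the partners' complex, in gas-phase electronic energy.

For the height of this step, the calculation arrives at an activation barrier of 23.9 kcal/mol; the blind forecast of 25.0 kcal/mol for the barrier turned out 1.1 kcal/mol too high. The product side comes with a -66.9 kcal/mol reaction energy from one end of the path to the other. A single conformer and arrangement of the partners was followed, and a lower one may exist.

Now the geometry. Charges and Wiberg bond orders come from GFN2-xTB. The two forming bonds show a bond order of 0.31 for C3-N4 at the saddle and a bond order of 0.23 for C9-N6. Within the alkyne and the azide, the saddle point carries a bond order of 2.57 for C3-C9 and a bond order of 2.04 for N5-N4.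

The optimised product structure has C3-N4 at 1.36 Å at the product end and C9-N6 measuring 1.36 Å at the product end of the path. Against those distances, the saddle point shows C3-N4 measuring 2.06 Å in the transition state; the forecast of 2.02 Å for C3-N4 came out 0.04 Å too short. The bond at the aryl nitrogen comes out with a C9-N6 distance of 2.18 Å in the transition structure; the forecast of 2.28 Å for C9-N6 came out 0.10 Å too long.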